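`CC(=O)OCC1(C)C[C:5](=[O+:1][O-:6])C1`

Around the reacting atoms, as drawn: C5 is a ring carbon with a methylene group on each side, and its third partner is O1, which in turn carries O6, in `CC(=O)OCC1(C)C[C:5](=[O+:1][O-:6])C1>>CC(=O)OCC1(C)C[C:5]2(C1)[O:1][O:6]2`. The step drawn here, read from left to right, is a closure of a carbonyl oxide to a dioxirane.

The left-hand molecule is built on a four-membered carbon ring. The ring carbon across from C5 bears a methyl group and a methylene group that links through oxygen to an acetyl group, making an acetate ester. On C5 stands the two-oxygen chain, with C5-O1 drawn as a double bond, a formal positive charge on O1 and a formal negative charge on O6. The right-hand molecule is a spiro compound with a four-membered carbon ring and a three-membered ring. C5 is the shared atom, and O1 and O6 are the other two members of the dioxirane ring. The one new bond is C5-O6, which forms between the ring carbon and the terminal oxygen. C5-O1 drops to a single bond, and no drawn bond breaks. Neither oxygen carries a formal charge on the right, and C5 has single bonds to its two methylene neighbours, O1 and O6.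

The comparison is of electronic energies in the gas phase; the geometries come from B3LYP-D3(BJ)/def2-SVP and stay the same at both levels; by reaction energy is meant the difference between the reactant and the product, each at its lowest located minimum. For this step the calculation gives a reaction energy of -19.4 kcal/mol at B3LYP-D3(BJ)/def2-SVP and of -18.3 kcal/mol at B3LYP-D3(BJ)/def2-TZVP: the reaction energy shifts by +1.1 kcal/mol. Within the class, over 32 counted steps, the shift has its median at +2.0 kcal/mol; +1.1 kcal/mol to +2.6 kcal/mol holds eight of ten; this step, not one of those counted, lies at the lower end of that span. With a further step of this class in hand, add 2.0 kcal/mol to the value at B3LYP-D3(BJ)/def2-SVP, and the result estimates that step's reaction energy at B3LYP-D3(BJ)/def2-TZVP, usually to within 0.9 kcal/mol, as far as that span reaches from the median; the margin is on the shift between the two levels alone, not on how accurate either level is. For this step the rule yields -19.4 kcal/mol plus 2.0 kcal/mol, that is -17.4 kcal/mol, where B3LYP-D3(BJ)/def2-TZVP gives -18.3 kcal/mol; the difference, 0.9 kcal/mol, is inside the margin; without the median shift the two values lie 1.1 kcal/mol apart.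

How often such an estimate holds was counted on some computed cases of the class; for further cases it may hold less often.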